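In `Clc1ccccc1[CH2:2]/[CH:1]=[CH:6]\[CH:9]=[CH2:4]>>Clc1ccccc1/[CH:2]=[CH:1]\[CH:6]=[CH:9]/[CH3:4]`, the bond to be made is H2-C4 and the bond to be broken is H2-C2. The step drawn here, read from left to right, is a [1,5]-sigmatropic hydrogen shift. The reactant `[CH2:4]=[CH:9]/[CH:6]=[CH:1]\[CH2:2]c1ccccc1Cl` is an open chain of five carbon atoms, read along the labels as C2, C1, C6, C9, C4, with a benzene ring attached at C2. That ring carries a chlorine atom in the ortho position, on the ring carbon next to the one bonded to C2. C2 is a saturated methylene carbon: it bears the ring, C1, H2 and one further hydrogen. From C1 to C4 the chain is a conjugated diene, with the double bonds C1-C6 and C9-C4 joined through the single bond C6-C9. The double bond C1-C6 is drawn cis, with C2 and C9 on one side. C4 is the terminal methylene carbon of the diene and bears two hydrogens, while C1, C6 and C9 bear one each. The chlorine atom lies outside the set of reacting atoms. Along the chain, C2-C1 rises to a double bond, C1-C6 drops to a single bond, C6-C9 rises to a double bond and C9-C4 drops to a single bond. In the product `[CH3:4]/[CH:9]=[CH:6]\[CH:1]=[CH:2]/c1ccccc1Cl`, C4 is a methyl carbon that bears the former H2, and the new diene runs from C2 to C9, with C2 bearing the ring, C1 and one hydrogen, and both of its double bonds drawn cis. Electronic energies in the gas phase, barriers from the reactant at its lowest located minimum; both levels on geometries from B3LYP-D3(BJ)/def2-SVP. At B3LYP/def2-SVP this step's barrier is 36.0 kcal/mol, at B3LYP-D3(BJ)/def2-SVP 33.6 kcal/mol: a move by -2.4 kcal/mol. That move has a median of -1.2 kcal/mol in its class (502 steps computed alike) and runs from -2.9 kcal/mol to +0.6 kcal/mol in eight of ten: this step lies inside that span. Add the class's median to a barrier at B3LYP/def2-SVP: in eight of ten or more of these steps the sum lay within 1.8 kcal/mol of the barrier at B3LYP-D3(BJ)/def2-SVP; on a next step of the class allow for as much. Held against this step: the sum, 34.8 kcal/mol, lies 1.2 kcal/mol from the barrier at B3LYP-D3(BJ)/def2-SVP, 33.6 kcal/mol: inside the allowance.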